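Take the reactant end of the path, where no bond has started to change. The reaction as drawn is `N#CC1CC[C:7](=[O+:3][O-:6])[CH2:2]C1>>N#C[C@H]1CC[C:7]([O:3][OH:6])=[CH:2]C1`. On the left stands a six-membered carbon ring with a cyano group on one ring carbon. Across the ring from that carbon lies C7, double-bonded to O3, and O3 carries O6 as the end oxygen. O3 has a formal plus charge and O6 a formal minus charge. Apart from C7 and the carbon with the cyano group, the ring holds four methylene carbons, and two of them flank C7. One of those two is C2, which holds H2 and a second hydrogen. That second hydrogen stays on C2 on the right-hand side.

As drawn, from left to right, this step is a 1,4-shift of a hydrogen from the syn alkyl group of a carbonyl oxide to its end oxygen.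

Count along the chain from C2: C2 to C7, C7 to O3, O3 to O6, three bonds in all, so H2 has to cross from one end of that chain to the other. As drawn, one bond forms, H2-O6, and one breaks, H2-C2. C7-O3 drops to a single bond and C2-C7 rises to a double bond. On the right the two formal charges are gone and C7 carries an oxygen-oxygen-hydrogen chain. The ring keeps its six atoms, and the ring carbon with the cyano group has a stereo mark on the right and none on the left.

A chemist planning around this step wants to know what the climb costs and what the step pays back. For those numbers, what follows is electronic energy at B3LYP-D3(BJ)/def2-SVP in the gas phase, with each barrier counted from the minimum at the reactant end of the path, wherever nothing else is named. As for the bonds, the charges are IAO charges and the bond orders are of Wiberg's kind, in the IAO basis.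

Start the walk with H2, C2 and O6: 5% of the way along the stretch of the path in which the bonds change, the electronic energy at B3LYP-D3(BJ)/def2-SVP in the gas phase lies 5.2 kcal/mol above the minimum at the reactant end of the path; H2-O6 measures 1.88 Å (bond order 0.07), H2-C2 measures 1.12 Å (0.84).

Where does the transition state lie? The transition state is reached at 35% of the stretch of the path in which the bonds change. Judged by how far the bond changes have come at the transition state, 43% on average (under 40% early, over 60% late), the transition state is central; the per cent of the stretch says where it lies on the way, which is another measure.

How high does the energy stand at that point? The climb comes out as a barrier of 15.1 kcal/mol above the minimum at the reactant end of the path, in electronic energy at B3LYP-D3(BJ)/def2-SVP in the gas phase. Right beside it stands a barrier of 14.7 kcal/mol above the minimum at the reactant end of the path, in electronic energy at ωB97M-V/def2-TZVP//B3LYP-D3(BJ)/def2-SVP in the gas phase.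

Along the path the bonds change in one stage. Back now to H2, C2 and O6: 52% of the way along the stretch of the path in which the bonds change, the electronic energy at B3LYP-D3(BJ)/def2-SVP in the gas phase lies 6.7 kcal/mol above the minimum at the reactant end of the path; H2-O6 measures 1.10 Å (bond order 0.64), H2-C2 measures 1.58 Å (0.21).

From the point at 52% of that stretch the energy has 25.7 kcal/mol yet to fall to the minimum at the product end of the path. The step has a reaction energy that comes to -19.0 kcal/mol between the minima at the two ends of the path, in electronic energy at B3LYP-D3(BJ)/def2-SVP in the gas phase.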